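`CC(=O)OC[C:2]1=[CH:8][C@H:9](C)[S:4](=O)(=O)[CH2:3]1>>CC(=O)OC[C:2](/[CH:8]=[CH:9]/C)=[CH2:3].O=[S:4]=O`

`CC(C)C[C:2]1=[CH:8][C@@H:9](C)[S:4](=O)(=O)[CH2:3]1>>CC(C)C[C:2](/[CH:8]=[CH:9]/C)=[CH2:3].O=[S:4]=O`

One class holds both reactions shown: taken from left to right as drawn, either one is a cheletropic loss of sulfur dioxide from a 3-sulfolene to a diene.

Common to both members: a five-membered ring of C2, C8, C9, S4 and C3, with two oxygens on S4, a methyl group on C9 and a double bond between C2 and C8. Left-hand side of the acetoxymethyl member: that ring as one molecule, with an acetoxymethyl group on C2. Left-hand side of the isobutyl member: again one molecule, with an isobutyl group on C2. Right-hand side of each member: two molecules, an open-chain diene running C3, C2, C8, C9, and sulfur dioxide, which holds S4 and its two oxygens.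

What is gone, for both members: C9-S4 and C3-S4 break, leaving S4 with no bond to carbon. What is new on the right: C2-C3 rises to a double bond, C9-C8 rises to a double bond, and C8-C2 drops to a single bond. The only change from one member to the other is the group on C2, acetoxymethyl or isobutyl. On each side it sits directly on C2, an atom whose bonds change, joined through its own methylene carbon. On the right, C2 is an inner diene carbon, between C3 and C8.

The level B3LYP-D3(BJ)/def2-SVP and electronic energy are common to the four reaction energies; reactants and products keep their gas-phase structures, and the solvent model is applied to these in a single-point calculation; a reaction energy is, for both members, the difference between the separate, relaxed molecules of the two sides, left-hand side subtracted from right-hand side; a difference of 1.0 kcal/mol or less is too close to call; above that, the lower reaction energy is the more negative or less positive one.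

In the gas phase the reaction energy of the acetoxymethyl member is 8.8 kcal/mol and that of the isobutyl member 11.2 kcal/mol; the two differ by 2.4 kcal/mol, with the acetoxymethyl member the lower.

The acetoxymethyl member's reaction energy in a conductor-like polarizable continuum model of toluene amounts to 10.6 kcal/mol, the isobutyl member's to 13.0 kcal/mol; the acetoxymethyl member's reaction energy is the lower of the two, by 2.4 kcal/mol.

The difference, the isobutyl member's reaction energy less the acetoxymethyl member's, is itself a reaction energy: that of a formal exchange, the isobutyl member's reaction run forwards and the acetoxymethyl member's run backwards.

The acetoxymethyl member's reaction energy shifts by +1.8 kcal/mol between the gas phase and the conductor-like model of toluene; the isobutyl member's shifts by +1.8 kcal/mol; the difference is +2.4 kcal/mol both times: unchanged to the tenth.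

Within the class (365 counted pairs from 285 reactions), the median sizes are 1.7 kcal/mol for the shift of a reaction energy and 0.2 kcal/mol for the change of a difference; in eight pairs out of ten the change stays at 0.5 kcal/mol or less; ranking is possible in the gas phase for 269 pairs: in the conductor-like model of toluene the ranking comes out the same in 262, opposite in none, too close to call in 7; this pair was itself counted.

Given a further pair from this class, estimate the difference in the conductor-like model of toluene by the one in the gas phase; eight times out of ten the two lie within 0.5 kcal/mol; of the 269 ranked pairs the ranking survives in 262; the 0.2 kcal/mol of a difference compares with 1.7 kcal/mol for a reaction energy on its own: at least double; the accuracy of the continuum model is not what these counts test.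

In this pair the difference is the same to the tenth at both settings, within the rule's 0.5 kcal/mol; in the gas phase as in the conductor-like model of toluene, the lower reaction energy belongs to the acetoxymethyl member.

How often such an estimate holds was counted on some computed cases of the class; for further cases it may hold less often.

With the geometries unchanged, a better level, ωB97M-V/def2-TZVP, gives gas-phase reaction energies of +17.7 kcal/mol for the acetoxymethyl member and +19.1 kcal/mol for the isobutyl member.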